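`C[Si](C)(C)O[C:7]1=[C:1](Cl)[CH2:6][O:9][C:8](=O)[CH2:3]1`

Let us begin with what hangs on the ring. C7 carries a trimethylsilyloxy group and C1 carries a chlorine, and these two carbons share the ring double bond. Next to C1 sits C6, a methylene group bonded to the ring oxygen O9. That oxygen is bonded to C8, the carbonyl carbon, and C8 is bonded to C3, a second methylene group, which is bonded to C7. The ring as drawn has six members. C6 thus stands between the alkene carbon C1 and the oxygen, and C3 stands between the alkene carbon C7 and the carbonyl carbon. We put the whole step on the board: `C[Si](C)(C)O[C:7]1=[C:1](Cl)[CH2:6][O:9][C:8](=O)[CH2:3]1>>C[Si](C)(C)O[C:7]([C:1](Cl)=[CH2:6])=[CH2:3].O=[C:8]=[O:9]`. As drawn, from left to right, this step is a retro-hetero-Diels-Alder loss of carbon dioxide from a 3,6-dihydro-2-pyranone to a diene.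

Now we compare the two sides atom by atom. The left side holds one molecule and the right side two, the diene and carbon dioxide. C3-C8 breaks and C6-O9 breaks, so C8 and O9 leave the ring with the carbonyl oxygen as carbon dioxide. C3-C7 rises to a double bond and C1-C6 rises to a double bond, while C7-C1 drops to a single bond. O9-C8 rises to a double bond. The silyloxy group stays on C7 and the chlorine stays on C1, on a chain of four carbons running C3, C7, C1, C6.

What would one expect from these structures alone? The forecaster reasoned that electrons would flow around a closed cycle of ring atoms, so it expected one stage with no intermediate. The forecaster argued that two strong sigma bonds would have to loosen before conjugation and carbon dioxide paid anything back, and that the silyloxy group on C7 should ease this somewhat. It judged the height of the barrier from these two effects. The forecaster thought the carbon-oxygen bond weaker and allylic, so C6-O9 should stretch ahead of C3-C8. It judged the step not strongly exothermic, so the transition state should be central.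

That leaves us a list of questions for the path: how high the pass is, where it lies, how the two ring bonds share the work, and how many stages there are. We now walk along the path, and one convention goes on the board: the level is B3LYP-D3(BJ)/def2-SVP in the gas phase and the energies are given in electronic energy, unless something else is named; a barrier is counted from the minimum at the reactant end of the path. By bond order is meant the Wiberg bond order in the IAO basis. Two bonds are the ones to keep an eye on, C6-O9 at the ring oxygen and C3-C8 at the carbonyl carbon. Each has a length and a bond order at every point, and we read both.

We stop at a point on the way and look at these two ring bonds in the molecule there: 25% into the stretch of the path in which the bonds change, the electronic energy at B3LYP-D3(BJ)/def2-SVP in the gas phase stands at 26.9 kcal/mol above the minimum at the reactant end of the path; C3-C8 is 1.57 Å long (bond order 0.88), C6-O9 is 1.91 Å long (0.58).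

Where does the transition state lie? The transition state comes at 47% of the stretch of the path in which the bonds change. On its position, the blind forecast that the transition state would be central holds: judged by how far the bond changes have come, the transition state is central. How high is that saddle point? The calculation gives a barrier of 32.5 kcal/mol in electronic energy above the minimum at the reactant end of the path at B3LYP-D3(BJ)/def2-SVP in the gas phase. Beside it we write a barrier of 37.1 kcal/mol in electronic energy above the minimum at the reactant end of the path at ωB97M-V/def2-TZVP//B3LYP-D3(BJ)/def2-SVP in the gas phase. The blind forecast of 42.0 kcal/mol for the barrier in electronic energy above the minimum at the reactant end of the path at B3LYP-D3(BJ)/def2-SVP in the gas phase lies 9.5 kcal/mol over the calculated value.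

We turn to the two ring bonds themselves. Do they change together or one after the other? C6-O9 is half changed at 33% of the stretch of the path in which the bonds change, and C3-C8 is half changed at 67% of that stretch. At the transition state, C6-O9 is further along than C3-C8. The sequence: the blind forecast that C6-O9 would change before C3-C8 along the path holds: along the path C6-O9 changes before C3-C8. And how many stages does the path have? The forecast that the path would run in one stage holds: the path has a single stage.

Now we look again at the molecule, at a point on the other side of the saddle point, with the same two bonds in view: 51% into the stretch of the path in which the bonds change, the electronic energy at B3LYP-D3(BJ)/def2-SVP in the gas phase stands at 32.4 kcal/mol above the minimum at the reactant end of the path; C3-C8 is 1.70 Å long (bond order 0.70), C6-O9 is 2.27 Å long (0.22). At 51% of that stretch the path is not yet at its end: the energy there lies 33.4 kcal/mol above the minimum at the product end of the path. The step as a whole has a reaction energy of -1.0 kcal/mol in electronic energy between the minima at the two ends of the path at B3LYP-D3(BJ)/def2-SVP in the gas phase.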